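A: Take the reactant as drawn, `CC1(C)C[CH:4]([Se@@:9](C)=[O:6])[CH2:2]1`. It holds a four-membered carbon ring with two methyl groups on one ring carbon.

B: What sits on the atoms that matter?

A: C4 carries the selenium atom Se9, and Se9 carries a methyl group and the oxygen O6. C2 is the ring neighbour of C4, it carries H2, and its other ring neighbour is the carbon with the two methyl groups.

B: And the whole step?

A: The step is `CC1(C)C[CH:4]([Se@@:9](C)=[O:6])[CH2:2]1>>C[Se:9][OH:6].CC1(C)C[CH:4]=[CH:2]1`. As drawn, from left to right, this step is a selenoxide syn elimination.

B: Which bonds change as drawn?

A: H2-O6 forms, H2-C2 breaks and C4-Se9 breaks, C2-C4 rises to a double bond, and Se9-O6 drops to a single bond. Two molecules stand on the right: `C[Se:9][OH:6]`, with Se9, O6 and H2 in it, and `CC1(C)[CH:2]=[CH:4]C1`, with C2 and C4 in the ring.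

B: What stays the same?

A: The methyl group on Se9 and the two methyl groups on the ring are drawn alike on both sides.

B: Which conventions hold from here on?

A: Unless something else is named, barriers are counted from the minimum at the reactant end of the path and given in electronic energy, in the gas phase, at B3LYP-D3(BJ)/def2-SVP. Bond orders are Wiberg bond orders in the IAO basis.

B: Where do H2 and Se9 stand at the opening of the stretch in which the bonds change?

A: The point at 4% of the stretch of the path in which the bonds change has an electronic energy at B3LYP-D3(BJ)/def2-SVP in the gas phase of 5.8 kcal/mol above the minimum at the reactant end of the path, with 1.97 Å for H2-O6 (bond order 0.05), 1.11 Å for H2-C2 (0.89), 2.17 Å for C4-Se9 (0.77).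

B: Where does the transition state lie?

A: The transition state is reached at 47% of the stretch of the path in which the bonds change.

B: How high is the climb to it?

A: The calculation gives a barrier that comes to 22.3 kcal/mol above the minimum at the reactant end of the path, in electronic energy at B3LYP-D3(BJ)/def2-SVP in the gas phase. Beside it stands a barrier that comes to 29.8 kcal/mol above the minimum at the reactant end of the path, in electronic energy at ωB97M-V/def2-TZVP//B3LYP-D3(BJ)/def2-SVP in the gas phase.

B: Early or late, judged by the bonds?

A: Early or late is judged here by the bond orders: on average the three forming and breaking bonds have come 51% of their way at the transition state (early under 40%, late over 60%), which makes it central; the place on the way, in per cent of the stretch, is a second measure.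

B: Do H2-C2 and H2-O6 change together or one after the other?

A: Along the path H2-C2 and H2-O6 change together, and H2-C2 and H2-O6 are about equally far along at the transition state.

B: At which place on the stretch is C4-Se9 half changed?

A: C4-Se9 is half changed at 47% of the stretch of the path in which the bonds change. The path runs in one stage.

B: Where do H2 and Se9 stand on the other side of the transition state?

A: The point at 51% of the stretch of the path in which the bonds change has an electronic energy at B3LYP-D3(BJ)/def2-SVP in the gas phase of 20.7 kcal/mol above the minimum at the reactant end of the path, with 1.12 Å for H2-O6 (bond order 0.58), 1.49 Å for H2-C2 (0.30), 2.50 Å for C4-Se9 (0.34). At 51% of that stretch the path is not yet at its end: the energy there lies 19.4 kcal/mol above the minimum at the product end of the path. For the whole step the calculation has a reaction energy of 1.3 kcal/mol between the minima at the two ends of the path, in electronic energy at B3LYP-D3(BJ)/def2-SVP in the gas phase.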